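I read the step as drawn: `c12[c:3](cc(cc1nc(-c1ccc(Cl)nc1)o2)N=C=S)[Cl:5].[c:2]1([O-:7])ccc(cc1)F>>c1c(N=C=S)c[c:3](c2oc(-c3ccc(Cl)nc3)nc21)[O:7][c:2]1ccc(F)cc1.[Cl-:5]`. The forecaster judged that activation at C3 would be only moderate. The step is an attack by an anionic nucleophile at an aromatic carbon that bears a halogen. I fix the bonds. C3-O7 forms and C3-Cl5 breaks. Chloride is the second product. I commit to that reading and follow the forecaster's argument.

It reasoned that the isothiocyanate group would help C3 only inductively. It assumed that the hydrogen para to C3 would offer no help. The forecaster reasoned that the ring oxygen beside C3 would withdraw inductively but also donate lone-pair density. It argued that the negative charge in the ring could not reach the oxazole nitrogen. It expected no strong acceptor for that charge. That is one side of the ledger.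

The other side comes next. The forecaster thought the phenoxide a delocalized and fairly weak nucleophile. It reasoned that the two partners would have to give up some of their attraction at the transition state. Chloride should be a good leaving group. The large framework should spread the charge well. The forecaster inferred a single figure for the barrier from these opposing factors.

Now the two changing bonds. The forecaster pictured C3-O7 as substantially formed at the transition state. It expected that bond to remain longer than the final ether bond. It reasoned that C3-Cl5 would be stretched beyond its normal length. The forecaster argued that chloride departure would accompany addition, and it thought the ring not strongly able to hold the charge.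

I turn to the calculation. A neural network potential named OrbMol v2 produced the energies and structures. For the energies, barriers count from the partners' complex, in gas-phase electronic energy, if nothing else is said.

How high is the climb? The calculation shows a barrier of 14.8 kcal/mol. The blind guess of 21.0 kcal/mol for the barrier lies 6.2 kcal/mol over the calculated value. For the step as a whole, I write down a -23.3 kcal/mol reaction energy between the two end minima, the products staying together as one complex. A single starting conformer underlies the barrier.

Now the saddle point itself. The charges and the Wiberg bond orders are from GFN2-xTB. I read a bond order of 0.46 for C3-O7 at the saddle and a bond order of 0.91 for C3-Cl5. On the phenoxide side, I note a bond order of 1.18 for C2-O7.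

Then the new bond. In the product I find C3-O7 measuring 1.36 Å at the end of the path. The computed structure shows C3-O7 of length 1.80 Å at the saddle. The forecast of 1.80 Å for C3-O7 is exactly the calculated value.

Last, the bond that breaks. In the reactant I find C3-Cl5 of length 1.72 Å at the reactant end. Next comes C3-Cl5 measuring 1.78 Å at the transition state. The forecast of 2.15 Å for C3-Cl5 is 0.37 Å longer than the calculated value. The potential stands in for ωB97M-V/def2-TZVPD. One shift fitted to DFT on related steps lowered the energy of the saddle point by three tenths of a kcal/mol.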